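Today we begin with the frontier orbitals, so put the two molecules on the board. Partner A is `[CH:8]#[N+:5][N-:4]c1ccccc1`, which bears N4, N5 and C8, and partner B is `C[C:9]#[C:2]CO`, which bears C2 and C9. Partner A has the HOMO of partner A at -5.9 eV at B3LYP-D3(BJ)/def2-SVP and the LUMO of partner A at -1.5 eV at B3LYP-D3(BJ)/def2-SVP. Partner B has the HOMO of partner B at -7.0 eV at B3LYP-D3(BJ)/def2-SVP and the LUMO of partner B at 0.7 eV at B3LYP-D3(BJ)/def2-SVP. Which filled orbital lies closer to which empty one? The gap from the HOMO of partner B to the LUMO of partner A at B3LYP-D3(BJ)/def2-SVP, 5.5 eV, is smaller than the gap from the HOMO of partner A to the LUMO of partner B at B3LYP-D3(BJ)/def2-SVP, 6.6 eV.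

Now you need the whole step as drawn: `c1ccc([N-:4][N+:5]#[CH:8])cc1.C[C:9]#[C:2]CO>>C[c:9]1[cH:8][n:5][n:4](-c2ccccc2)[c:2]1CO`. As drawn, from left to right, this step is a 1,3-dipolar cycloaddition of a nitrile imine to an alkyne.

Read the drawing with me. N5 sits between N4 and C8, with a formal positive charge on N5 and a formal negative charge on N4. N4 carries the phenyl ring, and C8 carries one hydrogen. In partner B, C9 bears the methyl group and C2 bears the hydroxymethyl group. What has to form? Two new bonds, C8-C9 and N4-C2, and they close a five-membered ring. The triple bonds C8-N5 and C9-C2 on the left both end up as ring bonds on the right.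

So what should you ask? How long are the two new contacts at the saddle point? How far has each one come? Do they change at one pace?

Take the geometry. The transition state has 2.18 Å for C8-C9 and 2.70 Å for N4-C2 at the transition state. Compare the finished ring, with C8-C9 at 1.42 Å at the product end of the path and N4-C2 at 1.38 Å.

For the bonding picture you need one convention: the charges are IAO charges and the bond orders are of Wiberg's kind, in the IAO basis, at B3LYP-D3(BJ)/def2-SVP. The bond order of N4-C2 at the transition state, 0.13, is smaller than that of C8-C9, 0.28. C8-C9 has covered 21% of the way to its product bond order at the transition state, and N4-C2 has covered 11% of the way to its product bond order. The two forming bonds have made 16% of their change in bond order on average. And the two drawn triple bonds? The optimised structure has a bond order of 2.12 for C8-N5 and a bond order of 2.53 for C9-C2.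

What about the sequence? Along the path C8-C9 changes before N4-C2. The path has a single stage, and the saddle point is early.

Now we can turn to energies, under one convention: unless something else is named, barriers are counted from the complex of the two partners and given in enthalpy, in the gas phase, at ωB97M-V/def2-TZVP//B3LYP-D3(BJ)/def2-SVP. What does it cost to bend each partner into shape? The electronic distortion energy of partner A at B3LYP-D3(BJ)/def2-SVP in the gas phase, 11.3 kcal/mol, is larger than that of partner B, 6.9 kcal/mol. Once bent, the partners meet with an electronic interaction energy of -18.8 kcal/mol between the two distorted partners at the transition state at B3LYP-D3(BJ)/def2-SVP in the gas phase.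

How high is the barrier, then? The calculation gives a barrier of 13.4 kcal/mol at ωB97M-V/def2-TZVP//B3LYP-D3(BJ)/def2-SVP in the gas phase, in enthalpy, above the complex of the two partners.

And where does the step end? It closes with a reaction energy of -97.6 kcal/mol at ωB97M-V/def2-TZVP//B3LYP-D3(BJ)/def2-SVP in the gas phase, in enthalpy, between the minima at the two ends of the path.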